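Student: In this vinyl ether, what happens to the bonds on the way to the aldehyde, and where does the top of the hill lie?

Tutor: Let us start with what the drawing shows. The reactant is `N#Cc1cccc([C@@H:7]([O:4][CH:6]=[CH2:2])[CH:3]=[CH2:5])c1`. C7 is the carbon in the middle of things: it carries a benzene ring that has a cyano group in the meta position, it carries the ether oxygen O4, and it carries the vinyl group made of C3 and C5. On the other side of O4 sits a second vinyl group, C6 and C2. Count along the chain, C2, C6, O4, C7, C3, C5, and you have six atoms with a methylene end at each terminus.

Now the product, `N#Cc1cccc(/[CH:7]=[CH:3]/[CH2:5][CH2:2][CH:6]=[O:4])c1`. The two methylene ends have been joined, so C2-C5 forms. The ether link to the benzylic carbon is gone, so O4-C7 breaks. The rest shifts around these two events. C6-O4 rises to a double bond, which gives the aldehyde. C7-C3 rises to a double bond next to the benzene ring. C2-C6 drops to a single bond, and C3-C5 drops to a single bond. In the calculation the reacting atoms form a ring of six atoms at the transition state, in a chair shape.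

That leaves three things open. How high is the barrier? Where on the path does the transition state come? Do the breaking and the forming bond change at once, or one after the other?

Two conventions before we walk. On energies, what follows is electronic energy at B3LYP-D3(BJ)/def2-SVP in the gas phase wherever nothing else is named, with each barrier counted from the minimum at the reactant end of the path. On bonding, bond orders are Wiberg bond orders in the IAO basis.

Look at the top of the path, and there at the two bonds that matter, the old ether bond and the contact between the methylene ends: at 42% of the stretch of the path in which the bonds change the electronic energy at B3LYP-D3(BJ)/def2-SVP in the gas phase is 22.9 kcal/mol above the minimum at the reactant end of the path, with C2-C5 at 2.49 Å (bond order 0.25), O4-C7 at 1.94 Å (0.42). This point is the saddle point itself, and the climb to it comes out as a 22.9 kcal/mol barrier in electronic energy above the minimum at the reactant end of the path at B3LYP-D3(BJ)/def2-SVP in the gas phase. A single-point energy on the same geometries yields a 28.9 kcal/mol barrier in electronic energy above the minimum at the reactant end of the path at ωB97M-V/def2-TZVP//B3LYP-D3(BJ)/def2-SVP in the gas phase.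

Next, go on past the top toward the aldehyde and keep your eye on the same two distances and their bond orders. On the product side, at 75% of the stretch of the path in which the bonds change the electronic energy at B3LYP-D3(BJ)/def2-SVP in the gas phase is 9.9 kcal/mol above the minimum at the reactant end of the path, with C2-C5 at 2.01 Å (bond order 0.69), O4-C7 at 2.26 Å (0.10).

Compare the two pairs of values for yourself. As for your question about the sequence, along the path O4-C7 changes before C2-C5.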